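`Fc1cc(F)cc(/[CH:8]=[CH:7]/[CH2:4][N:1]=[N+:5]=[N-:3])c1>>Fc1cc(F)cc([C@@H:8]([N:3]=[N+:5]=[N-:1])[CH:7]=[CH2:4])c1`

`CC(C)(C)/[CH:8]=[CH:7]/[CH2:4][N:1]=[N+:5]=[N-:3]>>CC(C)(C)[C@@H:8]([CH:7]=[CH2:4])[N:3]=[N+:5]=[N-:1]`

One class holds both reactions shown: taken from left to right as drawn, either one is a [3,3]-sigmatropic shift of an allylic azide (Winstein rearrangement).

Same in the 3,5-difluorophenyl member and the tert-butyl member: a chain of three carbons, C4, C7 and C8, and an azide unit of three nitrogens, N1, N5 and N3. On the left-hand side of each reaction, C4 is a methylene carbon carrying the azide through N1, N3 is the free end of the azide, and C7 and C8 share a trans double bond. On the right-hand side, the azide is attached to C8 through N3, N1 is the free end, C4 and C7 make up a terminal vinyl group, and C8 is a stereocentre with one hydrogen. The new bond is N3-C8, and N1-C4 is gone. C4-C7 rises to a double bond and C7-C8 drops to a single bond.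

The one changed group is the substituent on C8: a 3,5-difluorophenyl ring in the 3,5-difluorophenyl member, a tert-butyl group in the tert-butyl member. It is bonded directly to C8, an atom whose bonds change. On the left-hand side, it is on the alkene carbon two bonds away from C4. On the right-hand side, it shares C8 with the azide and the vinyl group.

Neither the kind of energy nor the medium changes: each number is an electronic reaction energy in the gas phase; a reaction energy is, for both members, the difference between the reactant and the product, each at its lowest located minimum, left-hand side subtracted from right-hand side; two reaction energies within 1.0 kcal/mol of each other are too close to call; otherwise the more negative one is named as the lower; structures are not part of the comparison: reactants and products are those optimised at B3LYP-D3(BJ)/def2-SVP for both levels.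

At B3LYP/def2-SVP the 3,5-difluorophenyl member shows a reaction energy of 5.6 kcal/mol, the tert-butyl member one of 1.8 kcal/mol: the tert-butyl member is lower in reaction energy by 3.8 kcal/mol.

Taken at B3LYP-D3(BJ)/def2-SVP, the reaction energy is 4.2 kcal/mol in the 3,5-difluorophenyl member's case and 0.1 kcal/mol in the tert-butyl member's; the difference comes to 4.1 kcal/mol, and the lower value belongs to the tert-butyl member.

Subtracting the 3,5-difluorophenyl member's reaction energy from the tert-butyl member's gives the energy of a formal exchange: the tert-butyl member's reaction forwards, the 3,5-difluorophenyl member's backwards.

The shifts from B3LYP/def2-SVP to B3LYP-D3(BJ)/def2-SVP are -1.4 kcal/mol (the 3,5-difluorophenyl member) and -1.7 kcal/mol (the tert-butyl member); the difference between the two changes by 0.3 kcal/mol, from -3.8 kcal/mol to -4.1 kcal/mol.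

For this class the count runs over 107 pairs, which draw on 83 reactions: the median shift of a reaction energy is 0.6 kcal/mol in size, the median change of a difference 0.4 kcal/mol; eight in ten differences change by 0.9 kcal/mol or less; 82 pairs can be ranked at B3LYP/def2-SVP, and at B3LYP-D3(BJ)/def2-SVP the ranking is unchanged in 78, reversed in 1 and lost, as too close, in 3; this pair was itself counted for the class.

Given a further pair from this class, estimate the difference at B3LYP-D3(BJ)/def2-SVP by the one at B3LYP/def2-SVP; eight times out of ten the two lie within 0.9 kcal/mol; in 78 of the 82 ranked pairs the lower member stays the same; a difference changes by 0.4 kcal/mol in the median, a reaction energy on its own shifts by 0.6 kcal/mol: more, though not twice as much; whether either level is right in itself, these counts do not say.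

This pair: a change of 0.3 kcal/mol in the difference, within the 0.9 kcal/mol that covers eight pairs in ten; the tert-butyl member stays the lower member, at B3LYP/def2-SVP and at B3LYP-D3(BJ)/def2-SVP.

How often such an estimate holds was counted on some computed cases of the class; for further cases it may hold less often.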